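Start at the reactant end, with the two molecules as drawn. The step on one line is `COC(=O)[C:2]#[N+:9][O-:6].CC(C)N(C)[C:3]#[N:7]>>COC(=O)[c:2]1[n:9][o:6][c:3](N(C)C(C)C)[n:7]1`. The left-hand molecule, `COC(=O)[C:2]#[N+:9][O-:6]`, has C2 joined by a triple bond to N9, and N9 joined to O6; N9 carries a formal plus charge and O6 a formal minus charge. C2 also bears the methyl ester group. The other molecule, `CC(C)N(C)[C:3]#[N:7]`, has C3 joined by a triple bond to N7, and C3 also bears an amine nitrogen with one methyl group and one isopropyl group. On the right of the arrow stands `COC(=O)[c:2]1[n:9][o:6][c:3](N(C)C(C)C)[n:7]1`, a five-membered ring of C2, N9, O6, C3 and N7. The ester stays on C2 and the amine nitrogen stays on C3.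

As drawn, from left to right, this step is a 1,3-dipolar cycloaddition of a nitrile oxide to a cyano group.

Two bonds form: C2-N7 and O6-C3. One joins the carbon of the nitrile oxide to the nitrogen of the cyano group, the other joins the oxygen of the nitrile oxide to the carbon of the cyano group. C2-N9 and N7-C3 are triple bonds on the left and ring bonds on the right. N9-O6 stands in the ring as well.

Now the ground rules for the numbers. What follows is electronic energy at B3LYP-D3(BJ)/def2-SVP in the gas phase, with each barrier counted from the complex of the two partners, wherever nothing else is named. By bond order is meant the Wiberg bond order in the IAO basis.

Then C2-N7 and O6-C3 are the two distances to watch. Once 2% of the stretch of the path in which the bonds change lies behind, the electronic energy at B3LYP-D3(BJ)/def2-SVP in the gas phase has come to 16.0 kcal/mol above the complex of the two partners; C2-N7 measures 2.29 Å (bond order 0.09), O6-C3 measures 2.83 Å (0.04).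

Where along the way does the top of the climb lie? The transition state comes at 22% of the stretch of the path in which the bonds change. How high is that top? The transition state carries a barrier of 20.1 kcal/mol at B3LYP-D3(BJ)/def2-SVP in the gas phase, in electronic energy, above the complex of the two partners. A second method gives a barrier of 21.5 kcal/mol at ωB97M-V/def2-TZVP//B3LYP-D3(BJ)/def2-SVP in the gas phase, in electronic energy, above the complex of the two partners. How far have the two forming bonds come at that top? At the transition state the two forming bonds stand, on average, at 19% of their change in bond order; under 40% counts as early and over 60% as late, so it is early; the per cent of the stretch measures something else, the place on the way.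

Then look again at C2-N7 and O6-C3, the two bonds that close the ring. Once 25% of the stretch of the path in which the bonds change lies behind, the electronic energy at B3LYP-D3(BJ)/def2-SVP in the gas phase has come to 19.9 kcal/mol above the complex of the two partners; C2-N7 measures 1.93 Å (bond order 0.39), O6-C3 measures 2.59 Å (0.13). At 25% of that stretch the path is not yet at its end: the energy there lies 69.8 kcal/mol above the minimum at the product end of the path. For the step as a whole the calculation finds a reaction energy of -49.9 kcal/mol at B3LYP-D3(BJ)/def2-SVP in the gas phase, in electronic energy, between the minima at the two ends of the path.

Do the two new bonds, C2-N7 and O6-C3, change together or one after the other? Along the path C2-N7 changes before O6-C3. Read bond by bond, C2-N7 reaches half of its change at 35% of the stretch of the path in which the bonds change, and O6-C3 reaches half of its change at 71% of that stretch. Along the path the bonds change in one stage.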